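Exam question: which bonds change in `C[S:4][O:2][CH2:7][C:3]#[C:1]c1ccc(C#N)cc1>>C[S@@:4](=[O:2])[C:1](c1ccc(C#N)cc1)=[C:3]=[CH2:7]`, and what is the molecule on each side of this step?

C1-S4 has to be made and C7-O2 has to be broken. The step drawn here, read from left to right, is a [2,3]-sigmatropic rearrangement of a propargylic sulfenate to an allenyl sulfoxide.

The molecule on the left is an open chain: a methyl group on S4, then O2, the methylene carbon C7, and the alkyne carbons C3 and C1, with C1 bearing a benzene ring that has a cyano group in the para position. S4 is divalent there, bonded to the methyl carbon and to O2 alone. C7 carries two hydrogens and is bonded to O2 and C3. In the molecule on the right, `[CH2:7]=[C:3]=[C:1](c1ccc(C#N)cc1)[S@@:4](C)=[O:2]`, S4 is the sulfoxide sulfur: it bears the methyl group, O2 and C1, and it is drawn with a defined configuration. O2 is bonded to S4 alone. C1 carries S4 and the benzene ring. C1, C3 and C7 make up the allene, with C3 in the middle and C7 a methylene end. C3-C7 rises to a double bond, and O2-S4 rises to a double bond. C1-C3, a triple bond on the left, is a double bond on the right. The reacting atoms form a ring of five atoms at the transition state.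

The energies are electronic, in the gas phase; reaction energies are differences between the reactant and the product, each at its lowest located minimum; one set of geometries, optimised at B3LYP-D3(BJ)/def2-SVP, serves both levels. This step's reaction energy reads 6.1 kcal/mol at B3LYP-D3(BJ)/def2-SVP and -2.7 kcal/mol at ωB97M-V/def2-TZVP: a shift of -8.8 kcal/mol; so the reaction energy changes sign with the level. Over 138 counted steps of this class, the same change of level shifts the reaction energy by -7.8 kcal/mol in the median, by -9.1 kcal/mol to -6.7 kcal/mol in eight of ten; among those counted, this step lies inside that span. For a further step in this class, its reaction energy at B3LYP-D3(BJ)/def2-SVP less 7.8 kcal/mol stands for the one at ωB97M-V/def2-TZVP; 1.3 kcal/mol is the margin, that span's farthest reach from its median; it is the shift's spread that the margin measures: how near either level comes to the true value is another matter. On this step: 6.1 kcal/mol less 7.8 kcal/mol gives -1.7 kcal/mol; the value computed at ωB97M-V/def2-TZVP is -2.7 kcal/mol; the difference, 1.0 kcal/mol, is inside the margin; without the median shift the two values lie 8.8 kcal/mol apart.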